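`C[C:5](=[O:4])[O:2][CH2:8][CH:9]1CCCC1`

H9-O4 has to form, H9-C9 has to break and C8-O2 has to break in the reaction as drawn: `C[C:5](=[O:4])[O:2][CH2:8][CH:9]1CCCC1>>C[C:5]([OH:4])=[O:2].C1CC[C:9](=[CH2:8])C1`. The step drawn here, read from left to right, is an ester pyrolysis (syn elimination of an acid from a carboxylic or carbonic ester).

What is the molecule on the left? It is the ester `C[C:5](=[O:4])[O:2][CH2:8][CH:9]1CCCC1`, cyclopentylmethyl acetate. Its acid part is an acetyl group: C5 carries a methyl group, a double bond to O4 and a single bond to O2. O2 links C5 to C8, a methylene carbon. C8 is joined to C9, a member of a saturated ring of five carbons.

What stands on the reacting atoms? C9 bears one hydrogen, H9, and its two remaining bonds run into the ring, to ring methylene groups. C8 bears two hydrogens and carries no other substituent. C5 bears the methyl group, and that group stays on C5 in the acid. The hydrogen that moves starts on a ring carbon, and the oxygen that departs starts on the carbon beside it.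

Where does H9 go? It passes from C9 to O4, the doubly bonded oxygen of the ester, which lies four bonds away from C9 in the reactant. The acid that results is `CC(=O)O`, acetic acid.

What happens to the two oxygens? They exchange their roles. O2-C5 rises to a double bond, and C5-O4 drops to a single bond. O2, the link to the alkyl part in the ester, becomes the carbonyl oxygen of the acid, and O4 becomes its hydroxyl oxygen.

What remains of the carbon skeleton? It is the alkene `[CH2:8]=[C:9]1CCCC1`, methylenecyclopentane. C9-C8 rises to a double bond, with C8 as the methylene end and C9 as a ring carbon. The ring of five carbons is intact in this product.

How are the reacting atoms arranged between the two ends? All six bond changes belong to the same step, and at the saddle point the reacting atoms H9, O4, C5, O2, C8 and C9 form a ring of six atoms.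

How far along its path does that saddle point lie, and where does this step stand among its like?

A bond's progress is the share made of its change in Wiberg bond order from end to end of the path; the energies, electronic, in the gas phase, at B3LYP-D3(BJ)/def2-SVP, count from the minimum at the reactant end of the path. The step has a barrier of 48.2 kcal/mol and a reaction energy of +7.1 kcal/mol. At the saddle point H9-O4 measures 1.34 Å (bond order 0.34), H9-C9 measures 1.29 Å (bond order 0.47) and C8-O2 measures 2.00 Å (bond order 0.37).

At the saddle point the three forming and breaking bonds have come 52% of their way on the mean; its class, 54 steps computed alike, has a median of 53%, with eight of ten from 50% to 55%: this step lies inside that span. Cut in two at their median reaction energy, +9.6 kcal/mol, these steps part so: the less uphill half has its saddle points at a median of 52%, the other half at 54%: 2 points apart, the less uphill half the less far along, but step by step the tie is weak (a correlation of +0.35 between reaction energy and progress; under +0.50): in this class the two halves do not part clearly; this step is of the less uphill half. Three classes, computed alike and ordered by their median reaction energies, each with that median and, behind it, the median of how far the bonds have come at its saddle points: a 1,3-dipolar cycloaddition of a nitrile ylide to an alkyne, 46 steps: -91.5 kcal/mol, 16%; a [3,3]-sigmatropic rearrangement of an allylic imidate to an amide (the Overman type), 90 steps: -19.1 kcal/mol, 45%; this step's class, 54 steps: +9.6 kcal/mol, 53%. On a next step of this step's class allow for 3 points to either side of the class's median: eight of ten or more of its steps lie within that.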